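The forecaster thought at once of a ring closure in which a three-atom unit adds across a double bond. To see what that means, the structures have to be read. The reaction is `CC(=O)[C:3]#[N+:5][O-:2].C[Se][CH:7]=[CH2:4]>>C[Se][C@@H:7]1[C:3](C(C)=O)=[N:5][O:2][CH2:4]1`, and partner A is `CC(=O)[C:3]#[N+:5][O-:2]`, which bears O2, C3 and N5, and partner B is `[CH2:4]=[CH:7][Se]C`, which bears C4 and C7. As drawn, C3 carries the acetyl group and is triply bonded to N5, which bears the oxide oxygen O2. C7 carries the methylselenyl group, and C4 is the unsubstituted methylene end of the alkene. C3-C7 forms and O2-C4 forms, so a ring closes, and the product has selenium on the ring carbon next to the carbon-nitrogen double bond.

What would someone need to know to put a height on the barrier? The forecaster reasoned that the acetyl group pulls electron density out of the nitrile oxide and lowers its accepting orbital. It reasoned that the methylselenyl group feeds density into the alkene and lifts its donating orbital. The forecaster pictured the alkene's donating orbital as weighted toward C4 and the accepting orbital as weighted toward C3. The best orbital match would then join C3 to C4, whereas the path in question would join C3 to C7. From that mismatch the forecaster expected a barrier somewhat above those of well matched additions of this kind.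

And the geometry at the saddle point? The forecaster argued that C3 is the most reactive end of the three-atom unit. It thought that bond making at C7 could be helped by the polarisable selenium beside it. The C3-C7 contact should therefore be the shorter of the two and the O2-C4 contact the longer. Both contacts were expected to be still long and the partners not much distorted, so the forecaster expected the saddle point to lie early on the path.

Now to what the calculation holds, beginning with the shape of the path: the path runs in one stage. The reacting atoms O2, C3, N5, C4 and C7 form a ring of five atoms at the saddle point. How close have C3 and C7 come there? The optimised structure has a C3-C7 distance of 2.17 Å at the transition state. The forecast of 2.18 Å for C3-C7 came out 0.01 Å too long, which counts as a hit. For scale, the finished bond shows a C3-C7 distance of 1.50 Å at the product end of the path.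

What of the oxygen end? Here the saddle point shows an O2-C4 distance of 2.44 Å at the transition state. On this second contact, the forecast of 2.38 Å for O2-C4 came out 0.06 Å too short, which counts as a hit. The ring oxygen ends up with an O2-C4 distance of 1.45 Å at the product end of the path.

A distance alone does not say how much bonding there is, and that calls for bond orders. A word on definitions: the bond orders are of Wiberg's kind, in the IAO basis and the charges are IAO charges, at B3LYP-D3(BJ)/def2-SVP. By that measure, C3-C7 stands at 30% of its change in bond order at the transition state, and O2-C4 stands at 21% of its change in bond order. Averaging is the next question, and on average the two forming bonds stand at 25% of their change in bond order. As to where the saddle point lies on the path, the blind forecast that the transition state would be early holds: this is an early transition state.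

Which way does charge move between the two molecules? The frontier orbitals come into it, and the gap from the HOMO of partner B to the LUMO of partner A at B3LYP-D3(BJ)/def2-SVP, 3.4 eV, is smaller than the gap from the HOMO of partner A to the LUMO of partner B at B3LYP-D3(BJ)/def2-SVP, 7.6 eV. In the charges themselves, partner A has taken up 0.08 e of charge at the transition state.

That leaves the energy, and a convention has to be fixed before any value means something: the level is ωB97M-V/def2-TZVP//B3LYP-D3(BJ)/def2-SVP in the gas phase and the energies are given in electronic energy, unless something else is named; a barrier is counted from the separated molecules. How much is released on closing the ring? The computed answer is a reaction energy of -53.6 kcal/mol in electronic energy between the separate, relaxed molecules of the two sides at ωB97M-V/def2-TZVP//B3LYP-D3(BJ)/def2-SVP in the gas phase. How high is the climb? The saddle point stands for a barrier of 12.0 kcal/mol in electronic energy above the separated molecules at ωB97M-V/def2-TZVP//B3LYP-D3(BJ)/def2-SVP in the gas phase. The blind forecast of 13.5 kcal/mol for the barrier in electronic energy above the separated molecules at ωB97M-V/def2-TZVP//B3LYP-D3(BJ)/def2-SVP in the gas phase came out 1.5 kcal/mol too high, which counts as a hit.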